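The groups on and next to the reacting atoms can be read from the drawing: `CO[C:5]([O:9][CH2:8][C:7](c1ccc(Br)cc1)=[CH2:2])=[S:4]>>CO[C:5](=[O:9])[S:4][CH2:2][C:7](c1ccc(Br)cc1)=[CH2:8]`. C5 carries a methoxy group, a double bond to S4 and a single bond to O9, while C7, the middle carbon of the three-carbon unit, carries a para-bromophenyl group and no hydrogen. As drawn, from left to right, this step is a concerted [3,3] rearrangement of an O-allylic thiono compound to the S-allylic thiolo compound. In the reactant, O9 links C5 to the methylene carbon C8. C8 is attached to C7, and C7 is joined by a double bond to the terminal methylene carbon C2. The two ends of the three-carbon unit, C8 and C2, each bear two hydrogens and no further substituent. The sulfur S4 stands at the end of the chain that starts from C8 and runs through O9 and C5, and C2 stands at the end of the chain that starts from C8 and runs through C7. S4-C2 forms and O9-C8 breaks. C5-O9 rises to a double bond and S4-C5 drops to a single bond. C8-C7 rises to a double bond and C7-C2 drops to a single bond. At the saddle point the six atoms S4, C5, O9, C8, C7 and C2 form a ring, chair in shape. The product, `[CH2:8]=[C:7]([CH2:2][S:4][C:5](=[O:9])OC)c1ccc(Br)cc1`, has its sulfur between C5 and C2, and its terminal methylene carbon is now C8. Counted from the reactant at its lowest located minimum: electronic energies, gas phase, geometries from B3LYP-D3(BJ)/def2-SVP throughout. Between B3LYP-D3(BJ)/def2-SVP and ωB97M-V/def2-TZVP this step's barrier moves by +4.7 kcal/mol: from 26.6 kcal/mol to 31.3 kcal/mol. Among the 201 steps of its class computed alike the median move is +5.1 kcal/mol; between +4.1 kcal/mol and +5.8 kcal/mol lie eight of ten: this step lies inside that span. With the median of the class added, the barrier at B3LYP-D3(BJ)/def2-SVP met the one at ωB97M-V/def2-TZVP within 1.0 kcal/mol in eight of ten or more of the counted steps; the same sum and allowance serve for a next step computed alike. Left as it stands, this step's 26.6 kcal/mol at B3LYP-D3(BJ)/def2-SVP lies 4.7 kcal/mol from its barrier at ωB97M-V/def2-TZVP; adding the median gives 31.7 kcal/mol and leaves 0.4 kcal/mol: within the allowance. None of the 201 steps counted is this step.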